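The methoxymethyl member: `C[C:8]#[N+:7][CH2-:6].COC[C:4]#[C:1]C>>COC[C:4]1=[C:1](C)[C:8](C)=[N:7][CH2:6]1`. The methoxy member: `C[C:8]#[N+:7][CH2-:6].CO[C:4]#[C:1]C>>CO[C:4]1=[C:1](C)[C:8](C)=[N:7][CH2:6]1`. Taken from left to right as drawn, each of the two reactions is a 1,3-dipolar cycloaddition of a nitrile ylide to an alkyne.

One swap separates the two: the group on C4 is methoxymethyl in the methoxymethyl member and methoxy in the methoxy member. Left-hand side, each member: two molecules. One is the ylide, the same in both, with the positive charge on N7 and the negative charge on the methylene end C6. The other is the alkyne, with its triple bond between C1 and C4. Right-hand side, each member: one uncharged molecule, a five-membered ring of C4, C1, C8, N7 and C6. Bond changes, for both members: two bonds form, C8-C1 and C6-C4. No bond breaks outright. C1-C4 is a double bond in the ring, and the carbon-nitrogen triple bond of the ylide is a double bond there too. The formal charges on N7 and C6 are gone. Note for later: the swapped group sits on C4 on both sides, directly on an atom whose bonds change. In the methoxy member, the oxygen itself is bonded to C4. In the methoxymethyl member, a methylene carbon is bonded to C4 and carries the oxygen, one atom out from C4.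

The structures of reactants and products were optimised once, at B3LYP-D3(BJ)/def2-SVP, and their harmonic frequencies come from that level too; the reaction energies compared come from the single level B3LYP-D3(BJ)/def2-SVP, for the gas phase; lower means further towards the negative; at 1.0 kcal/mol or less apart, two reaction energies are too close to call; a reaction energy is, for both members, the difference between the separate, relaxed molecules of the two sides, left-hand side subtracted from right-hand side; the conditions behind a free energy are an ideal gas at 1 atm for each molecule, and 298.15 K; two molecules end as one in both reactions: translation and rotation are given up for vibration, a loss of entropy that the free energy counts and the electronic energy does not. In electronic energy the reaction energy of the methoxymethyl member is -92.7 kcal/mol and that of the methoxy member -100.8 kcal/mol: the methoxy member is lower in reaction energy by 8.1 kcal/mol. For the reaction energy in free energy the calculation returns -72.4 kcal/mol for the methoxymethyl member and -80.8 kcal/mol for the methoxy member; the difference comes to 8.4 kcal/mol, and the lower value belongs to the methoxy member. Subtracting the methoxymethyl member's reaction energy from the methoxy member's gives the energy of a formal exchange: the methoxy member's reaction forwards, the methoxymethyl member's backwards. The shifts from electronic energy to free energy are +20.3 kcal/mol (the methoxymethyl member) and +20.0 kcal/mol (the methoxy member); the difference between the two changes by 0.3 kcal/mol, from -8.1 kcal/mol to -8.4 kcal/mol. Within the class (330 counted pairs from 305 reactions), this change of the kind of energy shifts a reaction energy by 19.2 kcal/mol and the difference within a pair by 0.4 kcal/mol, median sizes; in eight pairs out of ten the difference changes by at most 0.8 kcal/mol; 193 pairs can be ranked in electronic energy, and in free energy the ranking is unchanged in 169, reversed in none and lost, as too close, in 24; this pair was itself counted for the class. On a further pair from this class, estimate the difference in free energy by the one in electronic energy; eight times out of ten the two lie within 0.8 kcal/mol; the ranking is kept in 169 of 193 ranked pairs; a difference changes by 0.4 kcal/mol in the median, a reaction energy on its own shifts by 19.2 kcal/mol: at least twice as much; whether the harmonic treatment is right in itself, these counts do not say. For this pair the rule is off by 0.3 kcal/mol, a miss within the 0.8 kcal/mol that covers eight pairs in ten; in electronic energy as in free energy, the lower reaction energy belongs to the methoxy member.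

How often such an estimate holds was counted on some computed cases of the class; for further cases it may hold less often.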